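In `N#CC[N:6]=[N+:9]=[N-:3].COC(=O)[C:1]1=[CH:4]C(=O)C=CC1=O>>COC(=O)[C@:1]12C(=O)C=CC(=O)[C@H:4]1[N:3]=[N:9][N:6]2CC#N`, the azide carries the cyanomethyl group on N6, while in the six-membered ring of the other partner C1 bears the ester group, C4 bears one hydrogen, and each of these two carbons has a ring carbonyl group next to it. As drawn, from left to right, this step is a 1,3-dipolar cycloaddition of an azide to an alkene. Two bonds form, N6-C1 and N3-C4, and a five-membered ring closes through N6, N9, N3, C4 and C1. C1-C4 drops to a single bond, and N6-N9 drops to a single bond as well. The transition state in question is s-trans: the non-reacting exocyclic carbonyl group on C1 has its oxygen on the side of its bond to C1 away from the double bond C1-C4.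

From the structures the forecaster reasoned that both ring carbonyl groups and the ester group would pull electron density from C1 and C4. It reasoned that the azide would then act as the nucleophilic partner. The forecaster thought the cyanomethyl group would dull that donor strength and should hold the barrier up. It argued that the acceptor character of the ring and its accessible double bond should compensate. On the reaction energy, the forecaster reasoned that two strong sigma bonds in place of one carbon-carbon pi bond and part of the nitrogen-nitrogen pi system should make the step clearly downhill. It expected a cost from the lost cross-conjugation of the ring with the ester and from the new fused junction. The forecaster concluded that the step would release less energy than a simple alkene would.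

The setting, unless another is named: electronic energy, ωB97M-V/def2-TZVP//B3LYP-D3(BJ)/def2-SVP, the gas phase, with a barrier measured from the separated molecules. The calculation finds a barrier of 14.0 kcal/mol at ωB97M-V/def2-TZVP//B3LYP-D3(BJ)/def2-SVP in the gas phase, in electronic energy, above the separated molecules. The blind forecast of 16.0 kcal/mol for the barrier in electronic energy above the separated molecules at ωB97M-V/def2-TZVP//B3LYP-D3(BJ)/def2-SVP in the gas phase was 2.0 kcal/mol too high, which counts as a hit.

That figure is only one way of quoting the same saddle point. Zero-point energy gives a barrier of 14.7 kcal/mol at ωB97M-V/def2-TZVP//B3LYP-D3(BJ)/def2-SVP in the gas phase, in electronic energy with zero-point energy, above the separated molecules. The enthalpy of activation is the enthalpy of the saddle point minus that of the separated molecules, with zero-point and thermal energy included. Enthalpy brings a barrier of 14.2 kcal/mol at ωB97M-V/def2-TZVP//B3LYP-D3(BJ)/def2-SVP in the gas phase, in enthalpy, above the separated molecules. Free energy gives a barrier of 28.9 kcal/mol at ωB97M-V/def2-TZVP//B3LYP-D3(BJ)/def2-SVP in the gas phase, in free energy (harmonic, 1 atm), above the separated molecules. At B3LYP-D3(BJ)/def2-SVP in the gas phase, free energy (harmonic, 1 atm) in place of electronic energy raises the barrier, counted from the separated molecules, by 14.9 kcal/mol. The treatment of the low modes gives a barrier of 29.3 kcal/mol at ωB97M-V/def2-TZVP//B3LYP-D3(BJ)/def2-SVP in the gas phase, in free energy (low modes after Grimme, 1 atm), above the separated molecules. The standard state enters with a barrier of 27.0 kcal/mol at ωB97M-V/def2-TZVP//B3LYP-D3(BJ)/def2-SVP in the gas phase, in free energy (harmonic, 1 M), above the separated molecules. The last of these kinds is a barrier of 27.4 kcal/mol at ωB97M-V/def2-TZVP//B3LYP-D3(BJ)/def2-SVP in the gas phase, in free energy (low modes after Grimme, 1 M), above the separated molecules.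

The path ends in the triazoline ring. The calculation has a -19.6 kcal/mol reaction energy at ωB97M-V/def2-TZVP//B3LYP-D3(BJ)/def2-SVP in the gas phase, in electronic energy, between the minima at the two ends of the path. Beside it stands a -13.0 kcal/mol reaction energy at B3LYP-D3(BJ)/def2-SVP in the gas phase, in electronic energy, between the minima at the two ends of the path. The step also has a -26.7 kcal/mol reaction energy at ωB97M-V/def2-TZVP//B3LYP-D3(BJ)/def2-SVP in the gas phase, in electronic energy, between the separate, relaxed molecules of the two sides. The blind forecast of -18.0 kcal/mol for the reaction energy in electronic energy between the separate, relaxed molecules of the two sides at ωB97M-V/def2-TZVP//B3LYP-D3(BJ)/def2-SVP in the gas phase was 8.7 kcal/mol too high.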